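The question is which way round `[O-][N+]#Cc1ccc(Cl)cc1` adds across the vinyl group of `C=Cc1cccnc1`, and what barrier each orientation has.

In the labelled form `Clc1ccc([C:1]#[N+:8][O-:5])cc1`, C1 carries the chlorophenyl ring and is joined by a triple bond to N8, and N8 carries O5 with its formal negative charge. In `c1cncc([CH:9]=[CH2:4])c1`, C9 carries the pyridine ring and one hydrogen, while C4 is the methylene end with two hydrogens. The nitrile oxide thus offers C1 and O5 as its two ends, the vinyl group offers C4 and C9, and each end of one molecule must find an end of the other. There are two ways to pair them, and each closes a ring of five atoms.

On the substituted carbon at oxygen path, C1-C4 forms and O5-C9 forms. The pyridine-bearing carbon then stands next to oxygen in `Clc1ccc([C:1]2=[N:8][O:5][C@@H:9](c3cccnc3)[CH2:4]2)cc1`. On the substituted carbon at carbon path, C1-C9 forms and O5-C4 forms. The pyridine-bearing carbon then stands next to C1 in `Clc1ccc([C:1]2=[N:8][O:5][CH2:4][C@H:9]2c2cccnc2)cc1`. On both paths C1-N8 drops to a double bond and the bond between C4 and C9 drops to a single bond.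

The forecaster reasoned that orbital coefficients would pair C1 with the open terminus C4 and O5 with C9. It reasoned that joining C1 to C9 would press two ring-bearing carbons against each other. The forecaster expected that the substituted carbon at oxygen path would have the lower barrier.

Barriers are counted from the separated molecules; unless something else is named they are given in electronic energy, in the gas phase, at ωB97M-V/def2-TZVP//B3LYP-D3(BJ)/def2-SVP. On the two orientations, the blind forecast that the substituted carbon at oxygen path would have the lower barrier does not hold: the barrier in electronic energy above the separated molecules at ωB97M-V/def2-TZVP//B3LYP-D3(BJ)/def2-SVP in the gas phase on the substituted carbon at oxygen path, 12.1 kcal/mol, and that on the substituted carbon at carbon path, 11.4 kcal/mol, are about the same.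

The saddle points come next. By bond order is meant the Wiberg bond order in the IAO basis, by charge the IAO charge, at B3LYP-D3(BJ)/def2-SVP. The transition state is early in both paths. The optimised structure of the one orientation has C1-C4 at 2.19 Å and O5-C9 at 2.45 Å at the transition state of the substituted carbon at oxygen path. Its counterpart has C1-C9 at 2.21 Å and O5-C4 at 2.15 Å at the transition state of the substituted carbon at carbon path, and at the transition state of the substituted carbon at carbon path, O5-C4 and C1-C9 are about equally far along.

As for the gap between the barriers, the barrier in electronic energy above the separated molecules at ωB97M-V/def2-TZVP//B3LYP-D3(BJ)/def2-SVP in the gas phase of the substituted carbon at carbon path and that of the substituted carbon at oxygen path lie 0.7 kcal/mol apart, which counts as about the same. Set side by side, the substituted carbon at carbon path and the substituted carbon at oxygen path lie too close to name a winner.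

Now the charges. The two paths are about the same in the charge on C1 and the charge on O5, all at the transition state. At the vinyl carbons, the one structure bears a charge of -0.30 e on C4 at the transition state of the substituted carbon at oxygen path and a charge of -0.10 e on C9. The other structure bears a charge of -0.17 e on C9 at the transition state of the substituted carbon at carbon path and a charge of -0.22 e on C4.

On the product side, the reaction energy in electronic energy between the separate, relaxed molecules of the two sides at ωB97M-V/def2-TZVP//B3LYP-D3(BJ)/def2-SVP in the gas phase on the substituted carbon at oxygen path, -49.8 kcal/mol, and that on the substituted carbon at carbon path, -48.8 kcal/mol, are about the same. The method used for the geometries gives its own pair of barriers: the barrier in electronic energy above the separated molecules at B3LYP-D3(BJ)/def2-SVP in the gas phase on the substituted carbon at oxygen path, 6.9 kcal/mol, is lower than that on the substituted carbon at carbon path, 8.0 kcal/mol.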